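The first partner, `COC(=O)[N-:6][N+:9](C)=[CH2:2]`, has a methylene carbon C2 joined by a double bond to the positively charged N9, which bears a methyl group. Next to N9 stands the negatively charged N6, and N6 carries a methyl ester group. The second partner, `Br[C:4]#[CH:3]`, is an alkyne with a hydrogen on C3 and a bromine on C4.

What must happen is read from the product `COC(=O)[N:6]1[N:9](C)[CH2:2][CH:3]=[C:4]1Br`. C2-C3 forms and N6-C4 forms, so a five-membered ring closes. C2-N9 drops to a single bond, and the triple bond between the alkyne carbons is drawn as a double bond in the ring.

How high should the climb be? The forecaster reasoned that the ester group on the nitrogen end would temper its nucleophilicity and so make the climb harder than for a bare dipole. It reasoned that the small polarised dipole and the open terminal alkyne should keep the cost of bending low. A barrier in the middle range for additions of this kind was expected.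

How much energy should come out? The forecaster argued that two pi bonds would be traded for two sigma bonds and that the charge separation would be quenched. It thought that the ring product would gain less than a heterocycle with a closed pi sextet.

Before any energy, the convention: the level is ωB97M-V/def2-TZVP//B3LYP-D3(BJ)/def2-SVP in the gas phase and the energies are given in electronic energy, unless something else is named; a barrier is counted from the separated molecules.

For the climb to the saddle point the calculation finds a 9.5 kcal/mol barrier in electronic energy above the separated molecules at ωB97M-V/def2-TZVP//B3LYP-D3(BJ)/def2-SVP in the gas phase. The blind forecast of 17.0 kcal/mol for the barrier in electronic energy above the separated molecules at ωB97M-V/def2-TZVP//B3LYP-D3(BJ)/def2-SVP in the gas phase was 7.5 kcal/mol too high.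

Across the whole step the two sides are linked by a reaction energy in electronic energy between the separate, relaxed molecules of the two sides at ωB97M-V/def2-TZVP//B3LYP-D3(BJ)/def2-SVP in the gas phase that comes to -64.1 kcal/mol. On this energy, the blind forecast of -48.0 kcal/mol for the reaction energy in electronic energy between the separate, relaxed molecules of the two sides at ωB97M-V/def2-TZVP//B3LYP-D3(BJ)/def2-SVP in the gas phase was 16.1 kcal/mol too high.

From where else can the barrier be counted? The two partners form a complex, and from that starting point the same saddle point stands as a 13.8 kcal/mol barrier in electronic energy above the complex of the two partners at ωB97M-V/def2-TZVP//B3LYP-D3(BJ)/def2-SVP in the gas phase.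

What do other levels make of the same geometries? Set side by side, on the geometries optimised at B3LYP-D3(BJ)/def2-SVP, the saddle point's and those of the minima on both sides, the barrier in electronic energy above the separated molecules in the gas phase comes to 5.1 kcal/mol at B3LYP-D3(BJ)/def2-SVP, 8.1 kcal/mol at B3LYP-D3(BJ)/def2-TZVP, 7.4 kcal/mol at M06-2X/6-31G(d), 7.0 kcal/mol at PBE0-D3(BJ)/def2-TZVP and 9.5 kcal/mol at ωB97M-V/def2-TZVP.

The shifts against the geometry's own level come next. With the same functional, in electronic energy in the gas phase, the change from B3LYP-D3(BJ)/def2-SVP to B3LYP-D3(BJ)/def2-TZVP//B3LYP-D3(BJ)/def2-SVP raises the barrier, counted from the separated molecules, by 3.0 kcal/mol. For the second functional, in electronic energy in the gas phase, the change from B3LYP-D3(BJ)/def2-SVP to M06-2X/6-31G(d)//B3LYP-D3(BJ)/def2-SVP raises the barrier, counted from the separated molecules, by 2.3 kcal/mol. For the third, in electronic energy in the gas phase, the change from B3LYP-D3(BJ)/def2-SVP to PBE0-D3(BJ)/def2-TZVP//B3LYP-D3(BJ)/def2-SVP raises the barrier, counted from the separated molecules, by 1.9 kcal/mol.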